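I start with the drawing: `COC[C:8](=[O:3])/[CH:6]=[CH:5]\[O:1][C:9](C)=O>>COC/[C:8]([O:3][C:9](C)=O)=[CH:6]/[CH:5]=[O:1]`.

What sits where? C8 is a ketone carbon. It carries O3 as a doubly bonded oxygen, and on its other side a methoxymethyl group. C6 stands next to C8 and bears one hydrogen. C5 stands next to C6, bears one hydrogen and holds O1. C5 and C6 share a double bond, and as drawn C8 and O1 stand on the same side of it. O1 is an ester oxygen. It carries the acetyl group, whose carbonyl carbon is C9. C9 also bears a methyl group and its own doubly bonded oxygen, which has no label.

Now the right side of the arrow. C9 sits on O3. C8 carries O3 and the methoxymethyl group, and it shares a double bond with C6. C5 is an aldehyde carbon, with O1 as its doubly bonded oxygen.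

I can name the changes. O3-C9 forms. O1-C9 breaks. C8-C6 rises to a double bond. C5-O1 rises to a double bond. O3-C8 drops to a single bond. C6-C5 drops to a single bond. The chain between the two oxygens runs O1, C5, C6, C8, O3. Its four links are exactly the four bonds that change order. C9 is the one atom that moves from one end of that chain to the other.

The step drawn here, read from left to right, is a 1,5-shift of an acyl group between the two oxygens of an enol ester of a 1,3-dicarbonyl compound.

What would one expect from the structures alone? The forecaster reasoned that O3 could reach C9 across the conjugated chain. It reasoned that O3 would act as the nucleophile and that C9 would accept it. The forecaster thought that an acyl carbon would favour an associative route. It expected O3 to begin bonding to C9 before O1-C9 gave way. The forecaster expected no discrete tetrahedral intermediate to survive, and it pictured one continuous passage through a single transition state. The forecaster reasoned that the step would trade one enol ester for another, and it expected the transition state close to midway along the path. The forecaster judged that the cost would come from bending the planar conjugated chain and pyramidalizing C9, and it thought the ester group would lose part of its conjugation on the way. It guessed a figure for that cost, with no acid or base to help.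

Time to walk the path. The level is B3LYP-D3(BJ)/def2-SVP in the gas phase and the energies are given in electronic energy, unless something else is named; a barrier is counted from the minimum at the reactant end of the path. The bond orders are of Wiberg's kind, in the IAO basis.

I stop on the climb and look at C9 and its two oxygens. 50% into the stretch of the path in which the bonds change, the electronic energy at B3LYP-D3(BJ)/def2-SVP in the gas phase stands at 13.2 kcal/mol above the minimum at the reactant end of the path; O3-C9 is 1.81 Å long (bond order 0.41), O1-C9 is 1.74 Å long (0.49).

Where is the top? The transition state comes at 53% of the stretch of the path in which the bonds change.

And how high is it? The calculation gives a barrier in electronic energy above the minimum at the reactant end of the path at B3LYP-D3(BJ)/def2-SVP in the gas phase that comes to 13.4 kcal/mol. Right beside it stands a barrier in electronic energy above the minimum at the reactant end of the path at ωB97M-V/def2-TZVP//B3LYP-D3(BJ)/def2-SVP in the gas phase that comes to 15.8 kcal/mol.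

For the height, the blind forecast of 30.0 kcal/mol for the barrier in electronic energy above the minimum at the reactant end of the path at B3LYP-D3(BJ)/def2-SVP in the gas phase was 16.6 kcal/mol too high.

I turn to the shape of the profile. The blind forecast that the path would run in one stage holds: the path runs in one stage.

As for where the saddle point sits, the forecast that the transition state would be central holds: judged by how far the bond changes have come, the transition state is central.

Do the two bonds at C9 change together or one after the other? O3-C9 reaches half of its change at 55% of the stretch of the path in which the bonds change, and O1-C9 reaches half of its change at 50% of that stretch. On the sequence, the blind forecast that O3-C9 would change before O1-C9 along the path stays open: the calculation does not settle it.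

Now I go on past the top and read the same two bonds again. 97% into the stretch of the path in which the bonds change, the electronic energy at B3LYP-D3(BJ)/def2-SVP in the gas phase stands at 3.2 kcal/mol above the minimum at the reactant end of the path; O3-C9 is 1.42 Å long (bond order 0.89), O1-C9 is 2.43 Å long (0.05). The point at 97% of that stretch is not the path's end: its energy stands 2.1 kcal/mol above the minimum at the product end of the path. The step carries a reaction energy in electronic energy between the minima at the two ends of the path at B3LYP-D3(BJ)/def2-SVP in the gas phase that comes to 1.1 kcal/mol.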